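Two bonds have to be made in `C/[CH:3]=[N+:5](/C)[O-:9].CC[C:2](C)=[CH2:7]>>CC[C@:2]1(C)[O:9][N:5](C)[C@@H:3](C)[CH2:7]1`: C3-C7 and O9-C2. The double bond C3-N5 drops to a single bond, and the double bond C7-C2 drops to a single bond. The step drawn here, read from left to right, is a 1,3-dipolar cycloaddition of a nitrone to an alkene.

On the left, C3 carries a methyl group and a hydrogen. Its partner N5 bears a methyl group and the formal positive charge, and O9 bears the formal negative charge. In the alkene, C7 is a methylene end and C2 carries a methyl group and an ethyl group. Joining C3 to C7 and O9 to C2 closes a five-membered ring of O9, N5, C3, C7 and C2, and the drawn product has no formal charges. The saddle point between the two sides is exo, with the methyl group on the alkene as reference group, and its reacting atoms form a ring of five atoms. This saddle point and the minima on both sides were optimised at B3LYP-D3(BJ)/def2-SVP; every other level here is a single point on those geometries.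

How far does each single-point level stand from the geometry's own level in the barrier? How high is the barrier at each of them? What reaction energy belongs to each level? Here the level is B3LYP-D3(BJ)/def2-SVP in the gas phase, energies are told in electronic energy and a barrier is measured from the separated molecules, save where something else is named.

The shifts come now, one level at a time. Set against B3LYP-D3(BJ)/def2-SVP, B3LYP/6-31G(d)//B3LYP-D3(BJ)/def2-SVP raises the barrier, counted from the separated molecules, by 8.8 kcal/mol; both barriers are in electronic energy in the gas phase. The second single point has a different functional and a different basis set. Set against B3LYP-D3(BJ)/def2-SVP, M06-2X/def2-TZVP//B3LYP-D3(BJ)/def2-SVP raises the barrier, counted from the separated molecules, by 7.2 kcal/mol; both barriers are in electronic energy in the gas phase. The third keeps that basis set and has a different functional. Set against B3LYP-D3(BJ)/def2-SVP, ωB97M-V/def2-TZVP//B3LYP-D3(BJ)/def2-SVP raises the barrier, counted from the separated molecules, by 6.0 kcal/mol; both barriers are in electronic energy in the gas phase.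

Now the barriers themselves, in the same order. The reference point is a barrier of 10.1 kcal/mol above the separated molecules, in electronic energy at B3LYP-D3(BJ)/def2-SVP in the gas phase. The first single point gives a barrier of 18.9 kcal/mol above the separated molecules, in electronic energy at B3LYP/6-31G(d)//B3LYP-D3(BJ)/def2-SVP in the gas phase. The second yields a barrier of 17.3 kcal/mol above the separated molecules, in electronic energy at M06-2X/def2-TZVP//B3LYP-D3(BJ)/def2-SVP in the gas phase. The third arrives at a barrier of 16.1 kcal/mol above the separated molecules, in electronic energy at ωB97M-V/def2-TZVP//B3LYP-D3(BJ)/def2-SVP in the gas phase.

There remains the balance between the open partners on one side and the ring on the other. The calculation on the optimised structures starts from a reaction energy that comes to -31.6 kcal/mol between the separate, relaxed molecules of the two sides, in electronic energy at B3LYP-D3(BJ)/def2-SVP in the gas phase. The first single point returns a reaction energy that comes to -25.7 kcal/mol between the separate, relaxed molecules of the two sides, in electronic energy at B3LYP/6-31G(d)//B3LYP-D3(BJ)/def2-SVP in the gas phase. The second returns a reaction energy that comes to -33.0 kcal/mol between the separate, relaxed molecules of the two sides, in electronic energy at M06-2X/def2-TZVP//B3LYP-D3(BJ)/def2-SVP in the gas phase. The third returns a reaction energy that comes to -35.2 kcal/mol between the separate, relaxed molecules of the two sides, in electronic energy at ωB97M-V/def2-TZVP//B3LYP-D3(BJ)/def2-SVP in the gas phase.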